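Look at which groups sit on the reacting atoms in `C[C:8]#[N+:4][O-:9].CO/[CH:3]=[CH:6]/C#N>>CO[C@H:3]1[C:8](C)=[N:4][O:9][C@@H:6]1C#N`. The step drawn here, read from left to right, is a 1,3-dipolar cycloaddition of a nitrile oxide to an alkene.

What does the left side hold? The first molecule, `C[C:8]#[N+:4][O-:9]`, is a nitrile oxide: a methyl group on C8, a triple bond from C8 to N4, and O9 on N4, with the formal plus charge on N4 and the formal minus charge on O9. The second molecule, `CO/[CH:3]=[CH:6]/C#N`, is an alkene with a double bond between C3 and C6. You find a methoxy group on C3 and a cyano group on C6, and each of these two carbons also carries one hydrogen; the two groups stand trans across the double bond as drawn.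

What stands on the right? You see one molecule, `CO[C@H:3]1[C:8](C)=[N:4][O:9][C@@H:6]1C#N`, with a ring of five atoms: three carbons, one nitrogen and one oxygen, and no formal charges. Which bonds are new? C8-C3 forms, and O9-C6 forms. Which are gone? You can point to none: no pair of atoms bonded on the left is parted on the right. C3-C6 drops to a single bond. C8-N4, a triple bond on the left, stands as a double bond on the right. C3 and C6 are drawn as stereocentres in the ring.

A reaction energy is the difference between the separate, relaxed molecules of the two sides; the comparison is of electronic energies in the gas phase; the two levels differ in how the energy is computed, not in the structures: the geometries are those of B3LYP-D3(BJ)/def2-SVP. The reaction energy of this step is -27.7 kcal/mol at B3LYP-D3(BJ)/def2-SVP, -24.5 kcal/mol at B3LYP-D3(BJ)/def2-TZVP; the shift is +3.2 kcal/mol. Over 1,539 counted steps of this class, shifts run from +3.3 kcal/mol to +5.6 kcal/mol in eight cases of ten, with a median of +4.4 kcal/mol; this step is among those counted and lies under that span. Given a further step of the class, the estimate of the reaction energy at B3LYP-D3(BJ)/def2-TZVP is the value at B3LYP-D3(BJ)/def2-SVP plus 4.4 kcal/mol, with a margin of 1.2 kcal/mol (how far that span reaches from its median); the margin tells how well the one level can stand in for the other in this class, not how accurate either is. For this step the rule yields -27.7 kcal/mol plus 4.4 kcal/mol, that is -23.3 kcal/mol, against -24.5 kcal/mol at B3LYP-D3(BJ)/def2-TZVP, a gap of 1.2 kcal/mol, inside the margin; a step beyond the span's end nearer the median can still lie inside the margin, which is the span's longer side. B3LYP-D3(BJ)/def2-TZVP puts this step's reaction energy too high: on the same geometries ωB97M-V/def2-TZVP gives -36.3 kcal/mol.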